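`C[C:4](C)=[N+:7]=[N-:9].C/[CH:3]=[CH:1]/[N+](=O)[O-]>>C[C:4]1(C)[N:7]=[N:9][C@@H:1]([N+](=O)[O-])[C@@H:3]1C`

`C[C:4](C)=[N+:7]=[N-:9].C/[CH:3]=[CH:1]/C>>C[C:4]1(C)[N:7]=[N:9][C@H:1](C)[C@H:3]1C`

Read from left to right, both reactions drawn here are of one class: each is a 1,3-dipolar cycloaddition of a diazo compound to an alkene.

One group on one atom separates the two drawings: C1 of the alkene carries a nitro group in the nitro member and a methyl group in the methyl member. The diazo compound is the same molecule in each, a chain of C4, N7 and N9 in which C4 bears two methyl groups, N7 carries a formal positive charge and N9 a formal negative one. The alkene has its double bond between C3 and C1, and C3 bears a methyl group in both members; the substituents on C3 and C1 stand trans as drawn. Two bonds form in each reaction, C4-C3 and N9-C1. No bond breaks outright: C4-N7 drops to a single bond and C3-C1 drops to a single bond, while N7 and N9 stay joined by a double bond as drawn. The changed group sits directly on a reacting atom, C1, which gains the new bond to N9. Each product is a five-membered ring of C4, N7, N9, C1 and C3, with the formal charges on N7 and N9 gone, two methyl groups on C4, a methyl group on C3, and on C1 the group of its member.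

All barriers here are electronic energies from one level, B3LYP-D3(BJ)/def2-SVP; no structure is optimised anew in the solvent model: the geometries are the gas-phase ones; two barriers that lie 1.0 kcal/mol or less apart count as too close to call; either member's barrier starts from the separated molecules.

In the gas phase the calculation gives 2.6 kcal/mol for the nitro member and 12.2 kcal/mol for the methyl member; the nitro member's is the lower by 9.6 kcal/mol.

The nitro member's barrier stands at 2.3 kcal/mol and the methyl member's at 12.7 kcal/mol in a conductor-like polarizable continuum model of toluene: the two lie 10.4 kcal/mol apart, and the nitro member has the lower barrier.

The change from the gas phase to the conductor-like model of toluene moves the nitro member's barrier by -0.3 kcal/mol and the methyl member's by +0.5 kcal/mol; taken as the methyl member's barrier less the nitro member's, the gap is +9.6 kcal/mol in the gas phase and +10.4 kcal/mol in the conductor-like model of toluene, a move of 0.8 kcal/mol.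

Across 123 counted pairs of 142 reactions in this class, by size, the median move is 0.5 kcal/mol for a barrier and 0.3 kcal/mol for a gap, and eight gaps of ten move by 0.6 kcal/mol or less; of the 102 pairs whose gap is called in the gas phase, the order in the conductor-like model of toluene is the same in 101, the reverse in none and too close to call in 1; this pair is one of those counted.

Where a further pair of the class comes in, what the gap is in the gas phase serves as the estimate in the conductor-like model of toluene, and eight of ten stay within 0.6 kcal/mol of that; a single barrier moves further, though by less than twice as much: 0.5 kcal/mol in the median against 0.3 kcal/mol; what is counted is what the change of medium does to a pair's gap, not the error of the continuum model.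

Here the gap moves by 0.8 kcal/mol, which is beyond the allowance of 0.6 kcal/mol; the pair's order holds: the nitro member has the lower barrier in the gas phase and in the conductor-like model of toluene.

How often such an estimate holds was counted on some computed cases of the class; for further cases it may hold less often.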